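I start with what is drawn. The acetoxymethyl member is `[CH2:5]=[N+:6]=[N-:3].CC(=O)OC[C:4]1=[CH:9]CCCC1>>CC(=O)OC[C@:4]12CCCC[C@H:9]1[CH2:5][N:6]=[N:3]2`. The other member brings diazomethane to `COC(=O)O[C:4]1=[CH:9]CCCC1`, the methoxycarbonyloxy alkene. Both alkenes have a six-membered ring. C9 carries a hydrogen and C4 carries the group. In the acetoxymethyl member a methylene stands between C4 and the ester oxygen. In the methoxycarbonyloxy member an oxygen sits directly on C4. The dipole must add across the ring double bond. C5 bonds to C9, N3 bonds to C4, and a new ring of five atoms closes. C9-C4 and C5-N6 each drop to a single bond. C4 gains a bond, so the change sits right on a reacting atom.

What should that change do? The forecaster pictured diazomethane as a nucleophilic dipole that would seek a low empty orbital and an electrophilic C9. The forecaster reasoned that the acetoxymethyl group would act much like an alkyl group with a mild pull from the ester. It reasoned that the oxygen on C4 would feed a lone pair into the double bond and push the empty orbital up; it also thought that C9 would turn nucleophilic and make a poor target for C5. The forecaster expected the acyl part of the methoxycarbonyloxy group to soften that effect only in part. The forecaster expected the acetoxymethyl member to have the lower barrier, with the conjugated oxygen slowing the other member.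

Energies are given in electronic energy at ωB97M-V/def2-TZVP//B3LYP-D3(BJ)/def2-SVP in the gas phase and a barrier is counted from the separated molecules, unless something else is named. The blind forecast that the acetoxymethyl member would have the lower barrier holds: the barrier in electronic energy above the separated molecules at ωB97M-V/def2-TZVP//B3LYP-D3(BJ)/def2-SVP in the gas phase for the methoxycarbonyloxy member, 19.7 kcal/mol, is higher than that for the acetoxymethyl member, 18.3 kcal/mol. As for the size, the blind forecast of 3.0 kcal/mol for the gap by which the acetoxymethyl member would lie below the other, both barriers taken in electronic energy above the separated molecules at ωB97M-V/def2-TZVP//B3LYP-D3(BJ)/def2-SVP in the gas phase, came out 1.6 kcal/mol too large, which counts as a hit.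

I write the difference down plainly: the barrier in electronic energy above the separated molecules at ωB97M-V/def2-TZVP//B3LYP-D3(BJ)/def2-SVP in the gas phase of the methoxycarbonyloxy member lies 1.4 kcal/mol above that of the acetoxymethyl member.

Now I look at each transition state. The group stands on C4. The bond to ask about next is N3-C4, then C5-C9. I fix the measure: by bond order is meant the Wiberg bond order in the IAO basis, at B3LYP-D3(BJ)/def2-SVP. I take both new bonds at once: the two members are about the same in the mean share of their change in bond order that the two forming bonds have made, the share of its change in bond order that C5-C9 has made, the share of its change in bond order that N3-C4 has made and the synchronicity, all at the transition state. Where on the path does each saddle point sit? The transition state is early in both members.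

Where does the step end? The reaction energy in electronic energy between the separate, relaxed molecules of the two sides at ωB97M-V/def2-TZVP//B3LYP-D3(BJ)/def2-SVP in the gas phase for the acetoxymethyl member, -37.5 kcal/mol, and that for the methoxycarbonyloxy member, -38.4 kcal/mol, are about the same.

One check remains, on the geometry's own level: the barrier in electronic energy above the separated molecules at B3LYP-D3(BJ)/def2-SVP in the gas phase for the acetoxymethyl member, 13.9 kcal/mol, is lower than that for the methoxycarbonyloxy member, 15.2 kcal/mol.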